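`CO[c:6]1o[cH:8][cH:5][cH:1]1.C1CC1[CH:7]=[O:2]>>CO[C@:6]12O[C@H:8]([CH:5]=[CH:1]1)[C@@H:7](C1CC1)[O:2]2`

`Cl[c:6]1o[cH:8][cH:5][cH:1]1.C1CC1[CH:7]=[O:2]>>Cl[C@:6]12O[C@H:8]([CH:5]=[CH:1]1)[C@@H:7](C1CC1)[O:2]2`

The two reactions drawn here belong to one class: read from left to right, each is a hetero-Diels-Alder reaction of a diene with a heterodienophile.

In both the methoxy member and the chloro member the heterodienophile is the same aldehyde, cyclopropanecarbaldehyde, with C7 as its carbonyl carbon, O2 as its carbonyl oxygen and a cyclopropyl ring on C7. The diene in both is a furan: C6 and C8 are each bonded to the ring oxygen, and the chain C6, C1, C5, C8 forms the diene unit. Two bonds form, C8-C7 and C6-O2, joining the ends of the diene to the two ends of the carbonyl group. No bond breaks as drawn. In the same step C8-C5, C1-C6 and C7-O2 each drops to a single bond, and C5-C1 rises to a double bond. The one group that is changed is the substituent on C6: a methoxy group, attached through its oxygen, in the methoxy member, and a chlorine atom in the chloro member. C6 is itself a reacting atom, the end of the diene that bonds to O2. Each product is a bridged bicycle with C6 and C8 as bridgeheads, linked by the ring oxygen, by C1 and C5, and by O2 and C7. The changed group remains on C6, and the cyclopropyl ring remains on C7.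

Both media use one set of geometries, optimised in the gas phase; the zero of both barriers is the separated molecules; the barriers are given in electronic energy, all of them at B3LYP-D3(BJ)/def2-SVP; which barrier is the lower is said only for gaps over 1.0 kcal/mol. In the gas phase the barrier is 17.1 kcal/mol for the methoxy member and 26.3 kcal/mol for the chloro member; between the two lies a gap of 9.2 kcal/mol, the methoxy member being the lower. The barriers in a conductor-like polarizable continuum model of acetonitrile are 18.0 kcal/mol for the methoxy member and 26.0 kcal/mol for the chloro member; between the two lies a gap of 8.0 kcal/mol, the methoxy member being the lower. Set against the gas phase, the conductor-like model of acetonitrile moves the methoxy member's barrier by +0.9 kcal/mol and the chloro member's by -0.3 kcal/mol; the gap between the two, counted as the chloro member's barrier less the methoxy member's, changes from +9.2 kcal/mol to +8.0 kcal/mol, by 1.2 kcal/mol. For the 501 pairs counted in this class, which 513 reactions make up, the sizes of the moves have these medians: 0.9 kcal/mol for a barrier, 0.6 kcal/mol for a gap; for eight of ten gaps the move is 1.3 kcal/mol or less; of the 350 pairs whose gap is called in the gas phase, the order in the conductor-like model of acetonitrile is the same in 322, the reverse in none and too close to call in 28; this pair is one of those counted. If a further pair of this class is in question, the gap in the conductor-like model of acetonitrile is usually found within 1.3 kcal/mol of the gap in the gas phase; a barrier by itself moves by 0.9 kcal/mol in the median, more than a gap (0.6 kcal/mol) but less than twice as far; none of these numbers says how accurate the continuum model is. Worked on this pair: a move of 1.2 kcal/mol, within the allowance of 1.3 kcal/mol; the methoxy member has the lower barrier in the gas phase and in the conductor-like model of acetonitrile alike: the order holds.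

How often such an estimate holds was counted on some computed cases of the class; for further cases it may hold less often.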